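`C[C:2](C)=[O+:4][O-:3].C[NH:1]Cc1ccco1`

Two methyl groups sit on C2 of the carbonyl oxide `C[C:2](C)=[O+:4][O-:3]`, and C2 is doubly bonded to O4, which bears the formal positive charge; the terminal O3 bears the formal negative charge. On N1 of the secondary amine `C[NH:1]Cc1ccco1` sit a methyl group, the hydrogen H1 and a methylene group that links N1 to a carbon of a furan ring, next to the ring oxygen. The product side holds one molecule, `C[C:2](C)([O:4][OH:3])[N:1](C)Cc1ccco1`. The step drawn here, read from left to right, is an addition of an N-H bond across a carbonyl oxide. Two bonds are new on the product side: C2-N1 forms between the carbon of the carbonyl oxide and the amine nitrogen, and O3-H1 forms at the terminal oxygen. One bond is gone: N1-H1 breaks. C2-O4 drops to a single bond, and the product carries no formal charge on any atom. N1, a secondary amine nitrogen on the reactant side, is a tertiary amine nitrogen on the product side, with C2 as its new neighbour. O3 and H1 make up the hydroxyl end of a hydroperoxy group, which is attached to C2 through O4. C2 carries both that group and N1 in the product. The class is one in which two molecules become one; both reaction energies are differences between the separate, relaxed molecules of the two sides, product side less reactant side; the level is B3LYP-D3(BJ)/def2-SVP in the gas phase, for geometries and harmonic frequencies too; ideal gases, 1 atm for each species, 298.15 K: so the free energies are defined; the entropy term is the step's change of entropy times minus the temperature, and entropy that is lost gives that term a plus sign. A correction of +16.8 kcal/mol leads from this step's reaction energy of -42.9 kcal/mol in electronic energy to -26.1 kcal/mol in free energy. Two molecules end as one, so free motion has turned into vibration: the entropy term alone comes to +14.4 kcal/mol; the remaining +2.4 kcal/mol of the correction comes from zero-point energy and thermal enthalpy. Class aside, over 30,148 computed steps in which two molecules become one, none larger than 28 non-hydrogen atoms, +18.1 kcal/mol is the median correction, and from +16.0 kcal/mol to +19.8 kcal/mol lie four in five; a step of an unknown class can go by the rule by the count of molecules: add 18.1 kcal/mol to its electronic reaction energy, with a margin of 2.1 kcal/mol. That count is mostly of cycloadditions, though, and a whole class of any kind can lie outside its margin, often at about 15 kcal/mol. Within the class, over 41 counted steps, the correction has its median at +15.8 kcal/mol; +13.9 kcal/mol to +17.2 kcal/mol holds four of five; this step lies inside that range. On a further step of the class the estimate of the reaction energy in free energy is its electronic reaction energy plus 15.8 kcal/mol, with a margin of 1.9 kcal/mol (how far that range reaches from its median: at least four in five of the counted steps stay within that margin); the margins told here describe the correction's spread, not the reaction energy's accuracy. Worked on this step, the rule by the count of molecules gives -24.8 kcal/mol; the calculation has -26.1 kcal/mol; the two lie 1.3 kcal/mol apart, inside the count's margin of 2.1 kcal/mol. The class's rule, worked likewise: -42.9 kcal/mol plus 15.8 kcal/mol gives -27.1 kcal/mol, and that lies 1.0 kcal/mol from the computed -26.1 kcal/mol, inside the class's margin of 1.9 kcal/mol; of the two the class's rule lands nearer.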